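`CC/[CH:7]=[N+:3](/C)[O-:8].COC(=O)C[C:6]#[CH:5]`

The ring of five atoms at the saddle point, C7, N3, O8, C6 and C5, is where the bonds change in `CC/[CH:7]=[N+:3](/C)[O-:8].COC(=O)C[C:6]#[CH:5]>>CC[C@@H:7]1[N:3](C)[O:8][C:6](CC(=O)OC)=[CH:5]1`. As drawn, from left to right, this step is a 1,3-dipolar cycloaddition of a nitrone to an alkyne.

Read the drawing from left to right. C7 carries the ethyl group and a hydrogen, and it is double-bonded to N3, which carries the methyl group and O8. In the other partner, C5 is the end carbon with its hydrogen, and C6 carries the methylene that leads on to the methyl ester. Two new bonds form, C7-C5 and O8-C6. C7-N3 drops to a single bond, and C5-C6 is drawn triple on the left and double on the right.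

The saddle point and the minima on both sides were optimised at B3LYP-D3(BJ)/def2-SVP, and every other level here is a single point on those geometries. As someone who plans routes, I read a barrier with its level beside it. What does each other level do to this one barrier? How high is the barrier at each level? And what reaction energy does each level give?

For the numbers, unless something else is named, an energy here is an electronic energy at B3LYP-D3(BJ)/def2-SVP in the gas phase and a barrier is counted from the separated molecules.

The basis set is the first thing to swap: set against B3LYP-D3(BJ)/def2-SVP, B3LYP-D3(BJ)/6-31G(d)//B3LYP-D3(BJ)/def2-SVP moves the barrier, counted from the separated molecules, by 0.7 kcal/mol: the two values count as about the same; both barriers are in electronic energy in the gas phase. Now swap the functional as well: set against B3LYP-D3(BJ)/def2-SVP, M06-2X/6-31G(d)//B3LYP-D3(BJ)/def2-SVP raises the barrier, counted from the separated molecules, by 1.9 kcal/mol; both barriers are in electronic energy in the gas phase. Staying with that functional and changing its basis set, set against B3LYP-D3(BJ)/def2-SVP, M06-2X/def2-TZVP//B3LYP-D3(BJ)/def2-SVP raises the barrier, counted from the separated molecules, by 7.2 kcal/mol; both barriers are in electronic energy in the gas phase. With that basis set kept and yet another functional in place, set against B3LYP-D3(BJ)/def2-SVP, PBE0-D3(BJ)/def2-TZVP//B3LYP-D3(BJ)/def2-SVP raises the barrier, counted from the separated molecules, by 3.8 kcal/mol; both barriers are in electronic energy in the gas phase. The last level brings a new functional and a new basis set: set against B3LYP-D3(BJ)/def2-SVP, ωB97X-D/6-311+G(d,p)//B3LYP-D3(BJ)/def2-SVP raises the barrier, counted from the separated molecules, by 6.6 kcal/mol; both barriers are in electronic energy in the gas phase.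

Now the heights themselves, in the same order. For the geometry's own level the calculation gives a barrier that comes to 5.1 kcal/mol above the separated molecules, in electronic energy at B3LYP-D3(BJ)/def2-SVP in the gas phase. The basis-set swap yields a barrier that comes to 4.4 kcal/mol above the separated molecules, in electronic energy at B3LYP-D3(BJ)/6-31G(d)//B3LYP-D3(BJ)/def2-SVP in the gas phase. The second functional comes out with a barrier that comes to 7.0 kcal/mol above the separated molecules, in electronic energy at M06-2X/6-31G(d)//B3LYP-D3(BJ)/def2-SVP in the gas phase. Its other basis set gives a barrier that comes to 12.3 kcal/mol above the separated molecules, in electronic energy at M06-2X/def2-TZVP//B3LYP-D3(BJ)/def2-SVP in the gas phase. The next level has a barrier that comes to 8.9 kcal/mol above the separated molecules, in electronic energy at PBE0-D3(BJ)/def2-TZVP//B3LYP-D3(BJ)/def2-SVP in the gas phase. The last one ends on a barrier that comes to 11.7 kcal/mol above the separated molecules, in electronic energy at ωB97X-D/6-311+G(d,p)//B3LYP-D3(BJ)/def2-SVP in the gas phase.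

That leaves the product set against the starting molecules, again in the same order. The geometry's own level records a -52.1 kcal/mol reaction energy between the separate, relaxed molecules of the two sides, in electronic energy at B3LYP-D3(BJ)/def2-SVP in the gas phase. The basis-set swap yields a -54.1 kcal/mol reaction energy between the separate, relaxed molecules of the two sides, in electronic energy at B3LYP-D3(BJ)/6-31G(d)//B3LYP-D3(BJ)/def2-SVP in the gas phase. The second functional comes out with a -58.1 kcal/mol reaction energy between the separate, relaxed molecules of the two sides, in electronic energy at M06-2X/6-31G(d)//B3LYP-D3(BJ)/def2-SVP in the gas phase. Its other basis set gives a -49.7 kcal/mol reaction energy between the separate, relaxed molecules of the two sides, in electronic energy at M06-2X/def2-TZVP//B3LYP-D3(BJ)/def2-SVP in the gas phase. The next level has a -53.5 kcal/mol reaction energy between the separate, relaxed molecules of the two sides, in electronic energy at PBE0-D3(BJ)/def2-TZVP//B3LYP-D3(BJ)/def2-SVP in the gas phase. The last one ends on a -50.7 kcal/mol reaction energy between the separate, relaxed molecules of the two sides, in electronic energy at ωB97X-D/6-311+G(d,p)//B3LYP-D3(BJ)/def2-SVP in the gas phase.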